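The dimethoxymethyl member is drawn as `COC(OC)[CH2:6][CH2:4][S@:8](C)=[O:2]>>COC(OC)[CH:6]=[CH2:4].C[S:8][OH:2]` and the 2-fluorophenyl member as `C[S@@:8](=[O:2])[CH2:4][CH2:6]c1ccccc1F>>C[S:8][OH:2].Fc1ccccc1[CH:6]=[CH2:4]`. The two reactions drawn here belong to one class: read from left to right, each is a sulfoxide syn elimination.

The single change between the two structures is the group on C6. In the dimethoxymethyl member, C6 carries a carbon that bears one hydrogen and two methoxy groups. In the 2-fluorophenyl member, C6 carries a benzene ring with a fluorine on the ring carbon beside the point of attachment. Each molecule is a sulfoxide: S8 bears a methyl group, the oxygen O2 and the methylene carbon C4, and C4 is joined to C6, which has H6 among its hydrogens. In both members one bond forms, H6-O2, and two bonds break, H6-C6 and C4-S8, while C6-C4 rises to a double bond and S8-O2 drops to a single bond. The changed group stands directly on C6, a reacting atom, and stays on it through the reaction. Each member gives two products: an alkene, with C4 as its methylene end and C6 bearing the group of that member, and a small sulfur compound in which S8 keeps its methyl group and is bonded to O2, which now carries the former H6.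

No lower barrier is named where the two lie within 1.0 kcal/mol; both media are asked on one set of geometries, optimised in the gas phase; for either member a barrier is the height above the reactant at its lowest located minimum; the numbers compared are electronic energies at B3LYP-D3(BJ)/def2-SVP. In the gas phase the barrier is 22.4 kcal/mol for the dimethoxymethyl member and 24.5 kcal/mol for the 2-fluorophenyl member; between the two lies a gap of 2.1 kcal/mol, the dimethoxymethyl member being the lower. In a conductor-like polarizable continuum model of toluene one finds a barrier of 24.0 kcal/mol for the dimethoxymethyl member and of 24.9 kcal/mol for the 2-fluorophenyl member; at 0.9 kcal/mol apart the two are too close to call. With the change of medium the dimethoxymethyl member's barrier moves by +1.6 kcal/mol and the 2-fluorophenyl member's by +0.4 kcal/mol; taken as the 2-fluorophenyl member's barrier less the dimethoxymethyl member's, the gap is +2.1 kcal/mol in the gas phase and +0.9 kcal/mol in the conductor-like model of toluene, a move of 1.2 kcal/mol. Among 74 counted pairs that 69 reactions of the class form, 1.0 kcal/mol is the median size of a barrier's move and 0.3 kcal/mol that of a gap's; eight of ten gaps move by 0.8 kcal/mol or less; where the gap is called in the gas phase, in 59 pairs, the order holds in the conductor-like model of toluene in 54, turns in none and is too close to call in 5; this pair is one of those counted. For a further pair of this class, the gap in the gas phase carries over to the conductor-like model of toluene as it is, within 0.8 kcal/mol in eight cases of ten; a barrier by itself moves by 1.0 kcal/mol in the median, at least twice as far as a gap (0.3 kcal/mol); none of these numbers says how accurate the continuum model is. For this pair the gap's move is 1.2 kcal/mol: beyond the 0.8 kcal/mol of eight in ten; the order of the two is called in the gas phase and too close to call in the conductor-like model of toluene.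

How often such an estimate holds was counted on some computed cases of the class; for further cases it may hold less often.

On the same geometries the more reliable ωB97M-V/def2-TZVP gives gas-phase barriers of 34.5 kcal/mol for the dimethoxymethyl member and 35.1 kcal/mol for the 2-fluorophenyl member. By those values the two barriers are too close to rank.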